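`O=[C:1]1[C@H:9]2[CH:3]=[CH:5][C@@:2](C(F)(F)F)([O:6]1)[C:8](CO)=[CH:7]2>>O=[C:1]=[O:6].OC[c:8]1[c:2](C(F)(F)F)[cH:5][cH:3][cH:9][cH:7]1`

`C[C@:2]12[CH:5]=[CH:3][C@H:9]([C:1](=O)[O:6]1)[CH:7]=[C:8]2CO>>C[c:2]1[cH:5][cH:3][cH:9][cH:7][c:8]1CO.O=[C:1]=[O:6]`

The two reactions drawn here belong to one class: read from left to right, each is a retro-Diels-Alder loss of carbon dioxide from the bicyclic adduct of a 2-pyrone and an alkyne.

One swap separates the two drawings: C2 bears a trifluoromethyl group in the trifluoromethyl member and a methyl group in the methyl member. The rest of the drawing is shared, and what comes next goes for both. Each reactant is bicyclic, with bridgeheads C2 and C9 joined by three bridges of two atoms each. One bridge is the lactone unit, C1 and O6, with C1 also carrying the carbonyl oxygen. The other two are the carbon pairs C3-C5 and C7-C8, each drawn double. C8 carries a hydroxymethyl group, and C9 carries a hydrogen.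

Two bonds break: C9-C1 and C2-O6. The lactone bridge leaves as carbon dioxide, and O6-C1 rises to a double bond. The six-membered carbon ring through C2, C5, C3, C9, C7 and C8 stays and becomes a benzene ring. C9-C3, C9-C7, C5-C2 and C2-C8 gain double-bond character, and C3-C5 and C7-C8 end up as ring bonds of that benzene.

The varied group sits directly on C2, an atom that loses a bond in this step, and the hydroxymethyl group sits next to it on C8. Besides carbon dioxide, each member gives a benzyl alcohol whose ring holds the hydroxymethyl group on C8 and the member's own group on neighbouring C2.

Electronic energy and the gas phase apply to every barrier here; which barrier is the lower is said only for gaps over 1.0 kcal/mol; no structure is optimised anew for either level: the geometries are those of B3LYP-D3(BJ)/def2-SVP; both members' barriers are counted from the reactant at its lowest located minimum.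

At B3LYP/def2-SVP one finds a barrier of 15.9 kcal/mol for the trifluoromethyl member and of 12.4 kcal/mol for the methyl member: the methyl member has the lower barrier, by 3.5 kcal/mol.

At B3LYP-D3(BJ)/def2-SVP, the trifluoromethyl member has a barrier of 15.8 kcal/mol and the methyl member one of 11.9 kcal/mol; the methyl member's is the lower by 3.9 kcal/mol.

Between B3LYP/def2-SVP and B3LYP-D3(BJ)/def2-SVP the two barriers move by -0.1 kcal/mol (the trifluoromethyl member) and -0.5 kcal/mol (the methyl member); the gap between the two, counted as the methyl member's barrier less the trifluoromethyl member's, changes from -3.5 kcal/mol to -3.9 kcal/mol, by 0.4 kcal/mol.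

Taking the counted pairs of the class together, 329 pairs of 247 reactions, a gap moves by 0.1 kcal/mol in the median where a barrier moves by 0.3 kcal/mol (sizes alone), and by 0.3 kcal/mol or less in eight pairs of ten; where the gap is called at B3LYP/def2-SVP, in 126 pairs, the order holds at B3LYP-D3(BJ)/def2-SVP in 116, turns in none and is too close to call in 10; the class's count takes in this pair too.

For a further pair of this class, the gap at B3LYP-D3(BJ)/def2-SVP is usually found within 0.3 kcal/mol of the gap at B3LYP/def2-SVP; the barriers themselves move at least twice as far: 0.3 kcal/mol in the median against 0.1 kcal/mol; none of these numbers says how accurate either level is.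

Here the gap moves by 0.4 kcal/mol, which is beyond the allowance of 0.3 kcal/mol; the methyl member has the lower barrier at B3LYP/def2-SVP and at B3LYP-D3(BJ)/def2-SVP alike: the order holds.

How often such an estimate holds was counted on some computed cases of the class; for further cases it may hold less often.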